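`CC(=O)c1ccc([C@H:4]2[CH:1]=[CH:2][CH2:3][O:8][S@@:9]2=O)cc1>>CC(=O)c1ccc(/[CH:4]=[CH:1]/[CH:2]=[CH2:3])cc1.O=[S:9]=[O:8]`

`COC[C@@H:4]1[CH:1]=[CH:2][CH2:3][O:8][S@:9]1=O>>COC/[CH:4]=[CH:1]/[CH:2]=[CH2:3].O=[S:9]=[O:8]`

Read from left to right, both reactions drawn here are of one class: each is a retro-hetero-Diels-Alder loss of sulfur dioxide from a sultine to a diene.

One change between the two structures: the group on C4. The 4-acetylphenyl member has a benzene ring bonded straight to C4 through one ring carbon, with an acetyl group at the para position of that ring. The methoxymethyl member has a methylene carbon on C4, and that methylene carries a methoxy group. Position of the change: directly on a reacting atom. C4 is one end of a bond that breaks.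

The rest of the drawing is shared. Each reactant is a six-membered ring running C4, C1, C2, C3, O8, S9 and back to C4. C1-C2 is the ring's carbon-carbon double bond, C3 is a ring methylene bonded to O8, and S9 sits between O8 and C4 with a doubly bonded oxygen outside the ring. C4 also carries one hydrogen.

The bond changes are the same in both members. C4-S9 breaks and C3-O8 breaks, and no bond forms between atoms that were unbonded. C4-C1 rises to a double bond, C2-C3 rises to a double bond, C1-C2 drops to a single bond, and O8-S9 rises to a double bond.

Each member gives two products. One is sulfur dioxide, holding S9, O8 and the oxygen already on S9. The other is the open-chain diene running C3, C2, C1, C4, with a methylene end at C3, drawn trans at the C4 end, and the varied group still on C4.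

The two barriers have the same kind of zero: the reactant at its lowest located minimum; the kind of energy and the medium stay the same throughout: electronic energy, in the gas phase; gaps of 1.0 kcal/mol or less are left uncalled; both levels use one set of geometries, optimised at B3LYP-D3(BJ)/def2-SVP.

At M06-2X/def2-TZVP, the 4-acetylphenyl member has a barrier of 24.6 kcal/mol and the methoxymethyl member one of 26.1 kcal/mol; between the two lies a gap of 1.5 kcal/mol, the 4-acetylphenyl member being the lower.

At ωB97M-V/def2-TZVP one finds a barrier of 25.4 kcal/mol for the 4-acetylphenyl member and of 25.9 kcal/mol for the methoxymethyl member; with 0.5 kcal/mol between the two, the barriers are too close to call.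

Set against M06-2X/def2-TZVP, ωB97M-V/def2-TZVP moves the 4-acetylphenyl member's barrier by +0.8 kcal/mol and the methoxymethyl member's by -0.2 kcal/mol; with its sign, as the methoxymethyl member's barrier less the 4-acetylphenyl member's, the gap reads +1.5 kcal/mol and then +0.5 kcal/mol: a move of 1.0 kcal/mol.

Among 240 counted pairs that 221 reactions of the class form, a gap moves by 0.2 kcal/mol in the median where a barrier moves by 0.3 kcal/mol (sizes alone), and by 0.5 kcal/mol or less in eight pairs of ten; where the gap is called at M06-2X/def2-TZVP, in 110 pairs, the order holds at ωB97M-V/def2-TZVP in 98, turns in none and is too close to call in 12; the count takes in this pair too.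

For a further pair of this class, the gap at M06-2X/def2-TZVP stands for the gap at ωB97M-V/def2-TZVP, give or take 0.5 kcal/mol in eight cases of ten; against a gap's 0.2 kcal/mol, a barrier's own median move is 0.3 kcal/mol: more, but not twice as much; these numbers are on the change of level alone, not on how true either level is.

This pair's own move of the gap, 1.0 kcal/mol, lies beyond the 0.5 kcal/mol that covers eight cases of ten; the pair's order, called at M06-2X/def2-TZVP, comes too close to call at ωB97M-V/def2-TZVP.

How often such an estimate holds was counted on some computed cases of the class; for further cases it may hold less often.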